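The question asks which bonds change in `[CH:4]#[N+:8][NH-:7].COB(OC)[C:2]#[CH:9]>>COB(OC)[c:2]1[nH:7][n:8][cH:4][cH:9]1` and how high the barrier of this step stands.

Two bonds have to be made, C4-C9 and N7-C2, and no bond has to be broken outright. C4-N8 and C9-C2 are triple bonds as drawn, and each drops to a double bond in the product.

The structures show where these changes fall. One partner is a nitrile imine, a chain of three heavy atoms: C4 carries one hydrogen and is triply bonded to N8, N8 bears a positive formal charge, and N7 carries one hydrogen and a negative formal charge. The other partner is a terminal alkyne: C9 carries one hydrogen, and C2 carries the boron atom with its two methoxy groups.

The ends of the chain are C4 and N7, and the ends of the alkyne are C9 and C2. Joining C4 to C9 and N7 to C2 closes a pyrazole ring of five atoms, which runs C2, N7, N8, C4, C9 as drawn. The boron group stays on C2, and C2 now stands next to N7. Each hydrogen stays on its own atom, so no hydrogen moves in this step. The boron atom keeps both methoxy groups. The formal charges on N8 and N7 are gone in the drawn product.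

At the transition state, the reacting atoms C2, C9, C4, N8 and N7 form a ring of five atoms. What remains is the height of that saddle point.

Each number in a solvent rests on single points at the gas-phase geometries, in electronic energy at B3LYP-D3(BJ)/def2-SVP, and is set against the gas phase; the barrier is counted from the complex of the two partners; up to 0.5 kcal/mol counts as about the same. The calculation finds a barrier of 8.1 kcal/mol in the gas phase. With the conductor-like model, acetonitrile lowers the barrier by 0.8 kcal/mol; toluene lowers it by 0.4 kcal/mol: the second counts as about the same as in the gas phase. With SMD, acetonitrile lowers the barrier by 1.3 kcal/mol; toluene lowers it by 0.9 kcal/mol. For each solvent the two continuum models, the conductor-like one and SMD, give barriers within 0.5 kcal/mol of each other. The charges are IAO charges. The labelled atoms are C2 and C9 of the alkyne and C4, N8 and N7 of the chain, and at them C4-C9 and N7-C2 form while C4-N8 and C9-C2 drop to double bonds. The labelled atoms bear 0.25 e less charge, whatever its sign, at the transition state than at the reactant end of the path. In every 100 steps computed alike whose labelled atoms bear over 0.10 e less charge, signs aside, at the transition state, acetonitrile in the conductor-like model lowers the barrier in 31, raises it in 32 and leaves it about the same in 37: this step belongs to the 31 with the lower barrier; in SMD acetonitrile lowers this step's barrier.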